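The question: at the saddle point of `CC[CH2:3][C:8]1([N+:9](=[O:5])[O-:1])CCCC1>>CC[CH:3]=[C:8]1CCCC1.[N:9](=[O:5])[OH:1]`, what has happened to the bonds around H3 and N9, and how high does that point stand?

Start from the drawing. The reactant `CC[CH2:3][C:8]1([N+:9](=[O:5])[O-:1])CCCC1` holds a five-membered carbon ring. The ring carbon C8 bears the nitro group through N9 and a propyl chain through C3. H3 stands on C3, and O1 is one of the two oxygens of the nitro group. Comparing the two sides of the arrow, H3-O1 forms, H3-C3 breaks and C8-N9 breaks, while C3-C8 rises to a double bond. The step drawn here, read from left to right, is a five-centre loss of nitrous acid from a nitroalkane.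

Three things stay open. How are H3 and N9 placed about C3-C8 at the saddle point? Does the move of H3 from carbon to oxygen run as one event? Has the carbon-nitrogen bond gone further than that move?

The optimised saddle point has an angle H3-C3-C8-N9 of 8° at the transition state, and it shows lengths of 1.33 Å for H3-O1 and 1.31 Å for H3-C3 and 2.38 Å for C8-N9 at the transition state. For comparison, the calculation has an H3-C3 distance of 1.10 Å at the reactant end of the path and a C8-N9 distance of 1.55 Å.

How far has each bond come? For this step, bond orders are Wiberg bond orders in the IAO basis and charges are IAO charges, at B3LYP-D3(BJ)/def2-SVP. H3-O1 has covered 47% of the way to its product bond order at the transition state, and H3-C3 has covered 53% of the way to its product bond order. On the move of H3, along the path H3-C3 and H3-O1 change together. The carbon-nitrogen bond stands apart: C8-N9 has covered 81% of the way to its product bond order at the transition state. At the transition state, H3-O1 is less advanced than C8-N9, and at the transition state, C8-N9 is further along than H3-C3. The remaining bonds at the reacting atoms show a bond order of 1.38 for C3-C8 at the transition state, a bond order of 1.34 for N9-O1 and a bond order of 1.67 for N9-O5.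

Which atoms change in charge on the way up? The nitrogen goes from N9 with a charge of 0.54 e at the reactant end of the path to N9 with a charge of 0.24 e at the transition state. The migrating atom goes from H3 with a charge of 0.13 e at the reactant end of the path to H3 with a charge of 0.27 e at the transition state.

Where does this point lie between reactant and product? On average the three forming and breaking bonds stand at 60% of their change in bond order, and this is a central transition state. The path runs in one stage.

How high does it stand? Unless the sentence names something else, read every energy as free energy (harmonic, 1 M) at ωB97M-V/def2-TZVP on geometries from B3LYP-D3(BJ)/def2-SVP in the gas phase and every barrier as measured from the minimum at the reactant end of the path. On the height of the saddle point itself, one set of structures, the saddle point and the minima on both sides as optimised at B3LYP-D3(BJ)/def2-SVP, gives a barrier in free energy (harmonic, 1 M) above the minimum at the reactant end of the path in the gas phase of 36.3 kcal/mol at B3LYP-D3(BJ)/def2-SVP, 41.1 kcal/mol at M06-2X/6-311+G(d,p), 41.4 kcal/mol at M06-2X/def2-TZVP, 39.9 kcal/mol at PBE0-D3(BJ)/def2-SVP and 39.7 kcal/mol at ωB97M-V/def2-TZVP.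

Where does the step end? For `CCC=C1CCCC1` with `O=NO`, the calculation arrives at a reaction energy of 9.6 kcal/mol between the minima at the two ends of the path, in free energy (harmonic, 1 M) at ωB97M-V/def2-TZVP//B3LYP-D3(BJ)/def2-SVP in the gas phase.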